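In the ring of five atoms where the bonds change, which end of `C#CCOC` meets the oxygen of `CC#[N+][O-]`?

Good question; let us label the atoms and build that ring piece by piece. One partner is `C[C:2]#[N+:5][O-:6]`: C2 carries the methyl group and is joined to N5, and N5 carries O6. The other partner is `COC[C:9]#[CH:3]`: C9 carries the methoxymethyl group, C3 carries the hydrogen, and a triple bond joins the two. The ring holds C2, N5 and O6 plus C3 and C9. What is open is the way round in which C3 and C9 enter it.

There are two ways, and each has a name that tells you where the substituted carbon, C9, goes. On the substituted carbon at oxygen path, drawn as `C[C:2]#[N+:5][O-:6].COC[C:9]#[CH:3]>>COC[c:9]1[o:6][n:5][c:2](C)[cH:3]1`, C2-C3 forms and O6-C9 forms, and the ring closes to `COC[c:9]1[cH:3][c:2](C)[n:5][o:6]1`. Read around that ring and you pass C9, O6, N5, C2 and C3. On the substituted carbon at carbon path, drawn as `C[C:2]#[N+:5][O-:6].COC[C:9]#[CH:3]>>COC[c:9]1[c:2](C)[n:5][o:6][cH:3]1`, C2-C9 forms and O6-C3 forms, and the ring closes to `COC[c:9]1[cH:3][o:6][n:5][c:2]1C`. Read around this one and you pass C9, C2, N5, O6 and C3.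

That leaves several questions. Where on each path does the transition state stand, and how is charge spread over C3 and C9 there? How high is each barrier? How evenly do the two new bonds come along?

We need one convention for the structures: by bond order is meant the Wiberg bond order in the IAO basis, by charge the IAO charge, at B3LYP-D3(BJ)/def2-SVP. As for the place of the saddle points, the transition state is early in both paths.

Follow the substituted carbon at oxygen path to its saddle point, where C3 is meeting C2 and C9 is meeting O6. The two carbons of the old triple bond carry a charge of -0.26 e on C3 at the transition state of the substituted carbon at oxygen path and a charge of -0.01 e on C9. Now take the other path, where C9 is meeting C2 and C3 is meeting O6. Here the calculation has a charge of -0.10 e on C9 at the transition state of the substituted carbon at carbon path and a charge of -0.17 e on C3.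

Now for the heights of these two saddle points. Unless something else is named, an energy here is an electronic energy at ωB97M-V/def2-TZVP on geometries from B3LYP-D3(BJ)/def2-SVP in the gas phase and a barrier is counted from the separated molecules. For the two paths, the barrier in electronic energy above the separated molecules at ωB97M-V/def2-TZVP//B3LYP-D3(BJ)/def2-SVP in the gas phase on the substituted carbon at oxygen path, 13.3 kcal/mol, and that on the substituted carbon at carbon path, 14.0 kcal/mol, are about the same. Set side by side, the barrier in electronic energy above the separated molecules at ωB97M-V/def2-TZVP//B3LYP-D3(BJ)/def2-SVP in the gas phase of the substituted carbon at carbon path and that of the substituted carbon at oxygen path lie 0.7 kcal/mol apart, which counts as about the same. As for a verdict, the substituted carbon at oxygen path and the substituted carbon at carbon path lie too close to name a winner. For the two ring products, the reaction energy in electronic energy between the separate, relaxed molecules of the two sides at ωB97M-V/def2-TZVP//B3LYP-D3(BJ)/def2-SVP in the gas phase on the substituted carbon at oxygen path, -85.4 kcal/mol, and that on the substituted carbon at carbon path, -84.4 kcal/mol, are about the same.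

What, then, sets the two saddle points apart? Some of their make-up is shared: the two paths are about the same in the mean share of their change in bond order that the two forming bonds have made, the charge on C2 and the charge on O6, all at the transition state. The balance between the two forming bonds is the next thing to look at, and here the synchronicity at the transition state of the substituted carbon at oxygen path, 0.83, is smaller than that at the transition state of the substituted carbon at carbon path, 0.92. Looking at the new bonds one by one, C2-C9 and O6-C3 are about equally far along at the transition state of the substituted carbon at carbon path.

A final look goes to the method that produced the geometries, where the barrier in electronic energy above the separated molecules at B3LYP-D3(BJ)/def2-SVP in the gas phase on the substituted carbon at oxygen path, 9.3 kcal/mol, and that on the substituted carbon at carbon path, 9.0 kcal/mol, are about the same.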